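Start with what is drawn. The three-atom partner `[CH:2]#[N+:7][NH-:3]` has a carbon end, C2, that carries one hydrogen, a central N7 with a formal positive charge, and an end nitrogen N3 that carries one hydrogen and a formal negative charge. The alkyne `Fc1ccc([C:8]#[CH:4])cc1` has a terminal carbon C4 with a hydrogen and an inner carbon C8 joined to the para-fluorophenyl ring. In `Fc1ccc(-[c:8]2[nH:3][n:7][cH:2][cH:4]2)cc1` the C2-C4 bond forms and the N3-C8 bond forms, so a five-membered ring stands next to the aryl group.

The forecaster reasoned that the alkyne has only its aryl group to help it, and it reasoned that additions of this type to aryl alkynes should need a moderate activation. The fluorine was expected to take only a small amount off the barrier. For the energy of reaction, the forecaster argued that trading pi bonds for two sigma bonds would release much energy. It reasoned that the stabilised product ring and the high-energy starting dipole should add to that release.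

A word on bookkeeping: unless something else is named, an energy here is an electronic energy at ωB97M-V/def2-TZVP on geometries from B3LYP-D3(BJ)/def2-SVP in the gas phase, and a barrier is counted from the separated molecules. For the saddle point the calculation gives an 8.9 kcal/mol barrier in electronic energy above the separated molecules at ωB97M-V/def2-TZVP//B3LYP-D3(BJ)/def2-SVP in the gas phase. The blind forecast of 18.0 kcal/mol for the barrier in electronic energy above the separated molecules at ωB97M-V/def2-TZVP//B3LYP-D3(BJ)/def2-SVP in the gas phase came out 9.1 kcal/mol too high. On the overall energy change, the blind forecast of -65.0 kcal/mol for the reaction energy in electronic energy between the separate, relaxed molecules of the two sides at ωB97M-V/def2-TZVP//B3LYP-D3(BJ)/def2-SVP in the gas phase came out 46.1 kcal/mol too high.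

That is only one way to quote this barrier. With vibrations at rest included, going from electronic energy to electronic energy with zero-point energy at B3LYP-D3(BJ)/def2-SVP in the gas phase moves the barrier, counted from the separated molecules, by 0.9 kcal/mol, which counts as about the same. The enthalpy of activation is the heat content of the saddle point minus that of the starting point, thermal energy included. For this step, going from electronic energy to enthalpy at B3LYP-D3(BJ)/def2-SVP in the gas phase moves the barrier, counted from the separated molecules, by 0.5 kcal/mol, which counts as about the same. The free energy is another matter: going from electronic energy to free energy (low modes after Grimme, 1 M) at B3LYP-D3(BJ)/def2-SVP in the gas phase raises the barrier, counted from the separated molecules, by 10.3 kcal/mol. Quoted that way, the same saddle point has a 19.2 kcal/mol barrier in free energy (low modes after Grimme, 1 M) above the separated molecules at ωB97M-V/def2-TZVP//B3LYP-D3(BJ)/def2-SVP in the gas phase.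

The remaining choice is the starting point of the count. The two partners can first settle into a complex, and from there the climb comes out as a 13.2 kcal/mol barrier in electronic energy above the complex of the two partners at ωB97M-V/def2-TZVP//B3LYP-D3(BJ)/def2-SVP in the gas phase.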